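Question: in the reaction `N#[C:3][NH:4]O[CH:5]=[O:8]>>N#[C:3][O:8][C@H:5]1O[NH:4]1`, of the new bond between the amino nitrogen and the formyl carbon, the new bond between the cyano carbon and the carbonyl oxygen, and the bond between the amino nitrogen and the cyano carbon that is lost, which has come furthest at the transition state?

Answer: the reactant `N#[C:3][NH:4]O[CH:5]=[O:8]` is a chain of a cyano group, an amino nitrogen, an oxygen and a formyl group. The product `N#[C:3][O:8][C@H:5]1O[NH:4]1` holds a three-membered ring of carbon, oxygen and nitrogen whose carbon bears a cyanate group. N4-C5 forms, C3-O8 forms, N4-C3 breaks.

The Wiberg bond orders (IAO basis, at B3LYP-D3(BJ)/def2-SVP) of the bonds that change, each at the reactant end of the path, at the transition state and at the product end: N4-C5 0.01, 0.85, 1.00; C3-O8 0.00, 0.62, 1.13; N4-C3 1.17, 0.70, 0.01; C5-O8 1.92, 1.17, 0.91.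

The amino nitrogen closes onto the formyl carbon, and among the bonds that form or break the one furthest along at the transition state is N4-C5, which forms, at 85% of its change in bond order; the one least far along is N4-C3, which breaks, at 40%.

Over the bonds that form or break (N4-C5, C3-O8 and N4-C3), and not over those that only change their order, the synchronicity at the transition state comes to 0.80; at 1 all of them would have gone through the same share of their change in bond order.

In e, and once more in the order reactant end of the path, transition state, product end, the labelled atoms bear these IAO charges, at B3LYP-D3(BJ)/def2-SVP: C5 0.41, 0.39, 0.37; O8 -0.37, -0.40, -0.28; C3 0.20, 0.23, 0.30; N4 -0.17, -0.05, -0.24.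

N4 is the amino nitrogen, joined in the reactant to the cyano carbon, to a hydrogen and to the chain oxygen, and a member of the three-membered ring in the product. In the calculation N4 is more positive at the transition state than at either end of the path: by 0.12 e than at the reactant end, by 0.19 e than at the product end.

Reactant end of the path, transition state, product end: in that order, the sum of the Wiberg orders of the changing bonds that end at one atom: N4 (N4-C5 and N4-C3): 1.18, 1.55, 1.01, the transition state's the highest of the three.

Where a labelled nitrogen or oxygen atom with two or more changing bonds is more positive at the transition state than at either end of the path, the sum of these bonds' orders is highest at the transition state, by 0.10 or more against both ends, in 97 of every 100 such atoms in the steps computed for this set as this one was, neither highest nor lowest by that much in 2, and lowest in 1; N4 belongs to the 97 with the highest sum at the transition state.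

The reacting atoms C3, N4, C5 and O8 form a ring of four atoms at the transition state, and for the passage of the cyano group from nitrogen to oxygen through it the calculation gives a barrier of 79.2 kcal/mol in electronic energy above the minimum at the reactant end of the path at ωB97M-V/def2-TZVP//B3LYP-D3(BJ)/def2-SVP in the gas phase.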